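`CN(C)C(=O)[C:3]#[N+:4][S-:5].CC(C)(C)[C:7]#[CH:6]`

Two new bonds have to be made, and no bond has to be cut outright: C3-C6 forms between the carbon end of one molecule and the terminal alkyne carbon of the other, and S5-C7 forms between the sulfur end of that same molecule and the inner alkyne carbon. C3-N4 and C6-C7 are each drawn as a triple bond in the starting materials, and each stays in place as a ring bond of the product. With its labels, the whole change reads `CN(C)C(=O)[C:3]#[N+:4][S-:5].CC(C)(C)[C:7]#[CH:6]>>CN(C)C(=O)[c:3]1[n:4][s:5][c:7](C(C)(C)C)[cH:6]1`.

The molecule with the sulfur end is `CN(C)C(=O)[C:3]#[N+:4][S-:5]`. Its reacting part is a chain of three atoms, C3, N4 and S5. C3 is triple-bonded to N4, and N4 is singly bonded to S5, which ends the chain. As drawn, N4 carries a formal plus charge and S5 a formal minus charge. C3 carries the dimethylamide group, attached through its carbonyl carbon.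

The other molecule is tert-butylacetylene, `[CH:6]#[C:7]C(C)(C)C`. C6 is its terminal carbon and carries one hydrogen. C7 is the inner alkyne carbon and carries the tert-butyl group.

The product is `CN(C)C(=O)[c:3]1[cH:6][c:7](C(C)(C)C)[s:5][n:4]1`, an isothiazole: a five-membered ring of one sulfur, one nitrogen and three carbons. Going round it, the atoms run C3, N4, S5, C7, C6 and back to C3. The nitrogen-sulfur link of the starting molecule survives as a ring bond. The dimethylamide group stays on C3, the ring carbon next to nitrogen. The tert-butyl group stays on C7, the ring carbon next to sulfur. C6 keeps its hydrogen and stands between the two substituted ring carbons.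

This reaction's class has a card, which rests on 41 reactions of our own computing; each is, as drawn, a 1,3-dipolar cycloaddition of a nitrile sulfide to an alkyne, and has a path that joins its two ends; all of them are computed here along the path that bonds the substituted carbon of the alkyne to the sulfur end of the dipole, and pair a nitrile sulfide with a terminal alkyne. Energies are electronic energies at ωB97M-V/def2-TZVP//B3LYP-D3(BJ)/def2-SVP in the gas phase; a barrier counts from the separated molecules. The card's barriers have a median of 8.4 kcal/mol; eight of ten lie between 5.6 kcal/mol and 11.5 kcal/mol. The card's test on itself: each member is left out in turn and given the median of the others; the mean absolute error is 1.9 kcal/mol, and 44% of the estimates lie within two kcal/mol. Made without this reaction, the estimate is 8.4 kcal/mol. Computed for this reaction itself, the barrier is 9.7 kcal/mol. This barrier lies inside the span in which eight of ten of the card's barriers lie. The estimate missed by 1.3 kcal/mol, too low; that is smaller than the card's mean error of 1.9 kcal/mol. At the saddle point, for C3-C6 the card's middle eight tenths run from 2.16 Å to 2.36 Å, the card's estimate is 2.24 Å, the calculated length 2.21 Å; for S5-C7 the card's middle eight tenths run from 2.71 Å to 3.32 Å, the card's estimate is 2.84 Å, the calculated length 2.96 Å. Judged by how far the bond changes have come, the transition state is early.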